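Seeing `CC(=O)/[CH:2]=[N+:1](\C)[CH2-:8].C[C:6](C)=[CH2:3]>>CC(=O)[C@H:2]1[N:1](C)[CH2:8][CH2:3][C:6]1(C)C`, the forecaster thought at once of how unlike the two carbon ends on nitrogen looked. The step drawn here, read from left to right, is a 1,3-dipolar cycloaddition of an azomethine ylide to an alkene. Partner A is `[CH2-:8]/[N+:1](C)=[CH:2]/C(C)=O`, which bears N1, C2 and C8, and partner B is `[CH2:3]=[C:6](C)C`, which bears C3 and C6. C2 bears the acetyl group and C8 is a bare methylene end. C6 bears two methyl groups and C3 is a methylene end. The bonds C2-C6 and C8-C3 form in this step. The product as drawn holds a five-membered ring.

The forecaster judged partner A to be the nucleophilic component and partner B to be a reluctant partner lacking any acceptor group. It reasoned that this reluctance should show up in the height of the barrier. The forecaster reasoned that C8 was the most nucleophilic carbon of partner A and that C3 was the unsubstituted carbon of partner B. It expected C8-C3 to be the shorter forming bond at the transition state. It expected C2-C6 to stay long because of the acetyl group on one end, the two methyl groups on the other and the weaker donor character of C2. The forecaster argued that an unactivated alkene and a strongly exothermic reaction should give an early transition state with both forming bonds still long.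

The calculation locates a saddle point with a single imaginary frequency of 366i cm-1. Along the path the bonds change in one stage. Start with the two methylene ends: the optimised structure has C8-C3 at 2.19 Å at the transition state, set against C8-C3 at 1.54 Å at the product end of the path. The blind forecast of 2.15 Å for C8-C3 at the transition state turned out 0.04 Å too short, which counts as a hit. At the carbons bearing the acetyl and methyl groups, the saddle point shows C2-C6 at 2.60 Å, beside C2-C6 at 1.60 Å at the product end of the path. The blind forecast of 2.45 Å for C2-C6 at the transition state turned out 0.15 Å too short, which counts as a hit. Turning to the motion itself, C2-C6 makes up 27% of the stretching of the two forming bonds in the imaginary mode, and C8-C3 makes up 73% of the stretching of the two forming bonds in the imaginary mode.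

For how far the bonds have come, bond orders are Wiberg bond orders in the IAO basis and charges are IAO charges, at B3LYP-D3(BJ)/def2-SVP. The forming bonds carry a bond order of 0.21 for C2-C6 at the transition state and a bond order of 0.38 for C8-C3. Within the partners, the same structure has a bond order of 1.54 for C6-C3 and a bond order of 1.35 for C8-N1. C2-C6 stands at 23% of its change in bond order, and C8-C3 stands at 38% of its change in bond order. The two forming bonds have made 31% of their change in bond order on average. On where the saddle point sits along the path, the blind forecast that the transition state would be early holds: this is an early transition state.

For the energies, unless something else is named, barriers are counted from the separated molecules and given in electronic energy, in the gas phase, at ωB97M-V/def2-TZVP//B3LYP-D3(BJ)/def2-SVP. Between the two ends of the step the calculation gives a -58.4 kcal/mol reaction energy between the separate, relaxed molecules of the two sides, in electronic energy at ωB97M-V/def2-TZVP//B3LYP-D3(BJ)/def2-SVP in the gas phase. The height of the climb can be taken apart: the 10.3 kcal/mol of electronic energy to distort partner A, the 8.7 kcal/mol of electronic energy to distort partner B and the electronic interaction energy of -16.8 kcal/mol between them add up to the barrier of 2.2 kcal/mol in electronic energy above the separated molecules at B3LYP-D3(BJ)/def2-SVP in the gas phase. As for the height of the barrier, on the geometries optimised at B3LYP-D3(BJ)/def2-SVP, the saddle point's and those of the minima on both sides, the barrier in electronic energy above the separated molecules in the gas phase comes to 2.2 kcal/mol at B3LYP-D3(BJ)/def2-SVP, 4.8 kcal/mol at M06-2X/6-311+G(d,p), 3.1 kcal/mol at M06-2X/6-31G(d), 4.0 kcal/mol at PBE0-D3(BJ)/def2-TZVP and 6.6 kcal/mol at ωB97M-V/def2-TZVP. The blind forecast of 14.0 kcal/mol for the barrier in electronic energy above the separated molecules at ωB97M-V/def2-TZVP//B3LYP-D3(BJ)/def2-SVP in the gas phase turned out 7.4 kcal/mol too high.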